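`[CH2:2]=[N+:9]=[N-:1].CCO[C:5]#[CH:8]>>CCO[C:5]1=[CH:8][CH2:2][N:9]=[N:1]1`

`CN(C)C(=O)[CH:2]=[N+:9]=[N-:1].CCO[C:5]#[CH:8]>>CCO[C:5]1=[CH:8][C@@H:2](C(=O)N(C)C)[N:9]=[N:1]1`

As drawn, from left to right, either reaction is a 1,3-dipolar cycloaddition of a diazo compound to an alkyne.

Same in both members: the alkyne, an ethyl ether whose oxygen sits on C5, with C5 triple-bonded to the terminal carbon C8, which carries one hydrogen. Same too is the diazo chain C2, N9, N1: formal plus on the central N9, formal minus on the end atom N1. Two bonds form, C2-C8 and N1-C5, and no bond breaks. Note the pairing: the carbon end of the diazo unit joins the terminal alkyne carbon, the nitrogen end joins the carbon with the oxygen on it. C2-N9 drops to a single bond and C8-C5 drops to a double bond; N9-N1 is drawn double on both sides. The one change is the group on C2. In the hydrogen member C2 carries two hydrogens; in the dimethylcarbamoyl member one of them is replaced by the dimethylcarbamoyl group, attached through its carbonyl carbon, with the two methyls on the amide nitrogen. C2 gains a bond here, so the group stands directly on a reacting atom. Each product is a neutral five-membered ring of C5, C8, C2, N9 and N1, with the ethoxy group on C5; C2 is now a saturated ring carbon, and in the dimethylcarbamoyl member's product it is a stereocentre, drawn as one configuration.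

A gap is called only where it is larger than 1.0 kcal/mol; both kinds of energy are computed on one set of geometries, optimised at B3LYP-D3(BJ)/def2-SVP, with the harmonic frequencies from there; the zero of both barriers is the separated molecules; the level B3LYP-D3(BJ)/def2-SVP and the gas phase apply to every barrier here; 298.15 K and 1 atm, ideal gas, are the conditions of the free energies; the free energy, unlike the electronic energy, counts that two separate molecules give up free motion to reach one saddle point.

The hydrogen member's barrier stands at 14.0 kcal/mol and the dimethylcarbamoyl member's at 16.5 kcal/mol in electronic energy; the hydrogen member's is the lower by 2.5 kcal/mol.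

In free energy one finds a barrier of 26.5 kcal/mol for the hydrogen member and of 29.8 kcal/mol for the dimethylcarbamoyl member; the hydrogen member's is the lower by 3.3 kcal/mol.

Going from electronic energy to free energy, the barrier of the hydrogen member moves by +12.5 kcal/mol, that of the dimethylcarbamoyl member by +13.3 kcal/mol: the gap (the dimethylcarbamoyl member's barrier less the hydrogen member's) goes from +2.5 kcal/mol to +3.3 kcal/mol and so moves by 0.8 kcal/mol.

Over 407 counted pairs, made of 380 reactions of this class, by size, the median move is 12.9 kcal/mol for a barrier and 0.6 kcal/mol for a gap, and eight gaps of ten move by 1.1 kcal/mol or less; the order that is called in electronic energy, in 282 pairs, stands in free energy in 237, is turned round in 1 and is too close to call in 44; this pair is one of those counted.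

When a further pair of the class is taken up, the gap in electronic energy carries over to free energy as it is, within 1.1 kcal/mol in eight cases of ten; against a gap's 0.6 kcal/mol, a barrier's own median move is 12.9 kcal/mol: twice as much or more; these numbers are on the change of the kind of energy alone, not on how true the harmonic treatment is.

Worked on this pair: a move of 0.8 kcal/mol, within the allowance of 1.1 kcal/mol; and the order stands: the lower barrier is the hydrogen member's in electronic energy and in free energy.

How often such an estimate holds was counted on some computed cases of the class; for further cases it may hold less often.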